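`O=[S:3]1(=O)[CH2:6][CH:9]=[CH:5][C@H:8]1F>>O=[S:3]=O.F/[CH:8]=[CH:5]\[CH:9]=[CH2:6]`

`O=[S:3]1(=O)[CH2:6][CH:9]=[CH:5][C@@H:8]1c1cccc(F)c1>>O=[S:3]=O.Fc1cccc(/[CH:8]=[CH:5]\[CH:9]=[CH2:6])c1`

Read from left to right, both reactions drawn here are of one class: each is a cheletropic loss of sulfur dioxide from a 3-sulfolene to a diene.

The single change between the two structures is the group on C8: a fluorine atom in the fluoro member, a 3-fluorophenyl ring in the 3-fluorophenyl member. That ring is bound to C8 through one ring carbon, and its fluorine sits meta to that carbon. Each reactant is a five-membered ring of one sulfur and four carbons. Going round it: S3 carries two oxygens, C6 is a methylene, C9 and C5 are joined by the ring's double bond, and C8 bears one hydrogen and the varied group and closes back onto S3. In both members two bonds break, C6-S3 and C8-S3, and no new bond between atoms forms. C9-C5 drops to a single bond. C6-C9 rises to a double bond, and C5-C8 rises to a double bond. The varied group stands directly on a reacting atom: C8 is one end of a breaking bond. The products are sulfur dioxide, made of S3 and its two oxygens, and an open-chain diene running C6, C9, C5, C8, with a methylene end at C6, the varied group on C8, and that group and C9 drawn on the same side of the C5-C8 double bond.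

The numbers compared are electronic energies at B3LYP-D3(BJ)/def2-SVP; each structure is the one optimised in the gas phase, with the solvent model added by a single-point calculation; gaps of 1.0 kcal/mol or less are left uncalled; both members' barriers are counted from the reactant at its lowest located minimum. In the gas phase the calculation gives 17.5 kcal/mol for the fluoro member and 19.2 kcal/mol for the 3-fluorophenyl member; the fluoro member's is the lower by 1.7 kcal/mol. The fluoro member comes to a barrier of 19.3 kcal/mol in a conductor-like polarizable continuum model of acetonitrile, the 3-fluorophenyl member to one of 20.8 kcal/mol: the fluoro member has the lower barrier, by 1.5 kcal/mol. The barriers move by +1.8 kcal/mol for the fluoro member and by +1.6 kcal/mol for the 3-fluorophenyl member between the gas phase and the conductor-like model of acetonitrile; the gap between the two, counted as the 3-fluorophenyl member's barrier less the fluoro member's, changes from +1.7 kcal/mol to +1.5 kcal/mol, by 0.2 kcal/mol. Taking the counted pairs of the class together, 397 pairs of 293 reactions, the sizes of the moves have these medians: 0.9 kcal/mol for a barrier, 0.7 kcal/mol for a gap; for eight of ten gaps the move is 1.5 kcal/mol or less; counted over the 225 pairs whose gap is called in the gas phase: the same order in the conductor-like model of acetonitrile in 173, the other order in 1, too close to call in 51; the count takes in this pair too. Where a further pair of the class comes in, take the gap in the gas phase as the estimate of the gap in the conductor-like model of acetonitrile, usually to within 1.5 kcal/mol; a single barrier moves further, though by less than twice as much: 0.9 kcal/mol in the median against 0.7 kcal/mol; what is counted is what the change of medium does to a pair's gap, not the error of the continuum model. With 0.2 kcal/mol, the move of this pair's gap lies within the allowance of 1.5 kcal/mol; and the order stands: the lower barrier is the fluoro member's in the gas phase and in the conductor-like model of acetonitrile.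

How often such an estimate holds was counted on some computed cases of the class; for further cases it may hold less often.

The gas-phase barriers are better taken from ωB97M-V/def2-TZVP, which on the same geometries gives 31.9 kcal/mol for the fluoro member and 34.7 kcal/mol for the 3-fluorophenyl member.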